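`CS[C:6](=[S:3])[O:8][C:7](C)(CC1CC1)[CH3:11]`

Two paths leave the same molecule, `CS[C:6](=[S:3])[O:8][C:7](C)(C)[CH2:10]C1CC1`, and what separates them is the hydrogen that moves. C6 carries the doubly bonded sulfur S3, a methylthio group and the oxygen O8. C7 carries O8, two methyl groups and the methylene group C10, which links it to the three-membered carbon ring. On the methylene hydrogen path, S3 takes H10 from C10, as drawn in `CS[C:6](=[S:3])[O:8][C:7](C)(C)[CH2:10]C1CC1>>CS[C:6]([SH:3])=[O:8].C[C:7](C)=[CH:10]C1CC1`. On the methyl hydrogen path, S3 takes H11 from C11, one of the methyl carbons on C7, as drawn in `CS[C:6](=[S:3])[O:8][C:7](C)(CC1CC1)[CH3:11]>>CS[C:6]([SH:3])=[O:8].C[C:7](CC1CC1)=[CH2:11]`.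

Each path forms one bond and breaks two. On the methylene hydrogen path H10-S3 forms, while H10-C10 and C7-O8 break. On the methyl hydrogen path H11-S3 forms, while H11-C11 and C7-O8 break. C10-C7 rises to a double bond on the one path and C11-C7 on the other. On both, O8-C6 rises to a double bond and C6-S3 drops to a single bond. The sulfur-bearing product `CSC(=O)S` is common to the two paths; the hydrocarbon is `CC(C)=CC1CC1` on the one and `C=C(C)CC1CC1` on the other. Does the choice of hydrogen change the height of the barrier? Does it change the energy of the products?

At the transition state of each path the reacting atoms form a ring of six atoms: H10, S3, C6, O8, C7 and C10 on the methylene hydrogen path, and H11, S3, C6, O8, C7 and C11 on the methyl hydrogen path. Bond orders are Wiberg bond orders in the IAO basis, at B3LYP-D3(BJ)/def2-SVP. How far have the two bonds to the moving hydrogen come at that point, and where does C7-O8 stand beside them?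

Take the methylene hydrogen path. There H10-S3 stands at 25% of its change in bond order at the transition state of the methylene hydrogen path, and H10-C10 stands at 30% of its change in bond order. The carbon-oxygen bond serves as the reference for both: at the transition state of the methylene hydrogen path, H10-S3 is less advanced than C7-O8, and at the transition state of the methylene hydrogen path, H10-C10 is less advanced than C7-O8.

The methyl hydrogen path comes next. Here H11-S3 stands at 25% of its change in bond order at the transition state of the methyl hydrogen path, and H11-C11 stands at 31% of its change in bond order. On the carbon-oxygen bond, at the transition state of the methyl hydrogen path, C7-O8 is further along than H11-S3, and at the transition state of the methyl hydrogen path, H11-C11 is less advanced than C7-O8.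

Where do the two saddle points stand between reactant and products? The transition state is central in both paths. And the overall progress of the bond changes? The two paths are about the same in the mean share of their change in bond order that the three forming and breaking bonds have made, the share of its change in bond order that C7-O8 has made and the synchronicity, all at the transition state.

The energies come next, beginning with the barrier question raised at the fork. Unless something else is named, an energy here is an electronic energy at ωB97M-V/def2-TZVP on geometries from B3LYP-D3(BJ)/def2-SVP in the gas phase and a barrier is counted from the reactant at its lowest located minimum. In the calculation, the barrier in electronic energy above the reactant at its lowest located minimum at ωB97M-V/def2-TZVP//B3LYP-D3(BJ)/def2-SVP in the gas phase on the methylene hydrogen path, 32.6 kcal/mol, and that on the methyl hydrogen path, 32.8 kcal/mol, are about the same. Counted as a gap, the barrier in electronic energy above the reactant at its lowest located minimum at ωB97M-V/def2-TZVP//B3LYP-D3(BJ)/def2-SVP in the gas phase of the methyl hydrogen path and that of the methylene hydrogen path lie 0.2 kcal/mol apart, which counts as about the same. On the choice between the two, the methylene hydrogen path and the methyl hydrogen path lie too close to name a winner.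

The products are the other open question: the reaction energy in electronic energy between the separate, relaxed molecules of the two sides at ωB97M-V/def2-TZVP//B3LYP-D3(BJ)/def2-SVP in the gas phase on the methyl hydrogen path, 12.8 kcal/mol, is higher than that on the methylene hydrogen path, 11.1 kcal/mol. One further pair of barriers comes from the geometry calculations themselves: the barrier in electronic energy above the reactant at its lowest located minimum at B3LYP-D3(BJ)/def2-SVP in the gas phase on the methylene hydrogen path, 26.8 kcal/mol, and that on the methyl hydrogen path, 27.3 kcal/mol, are about the same.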